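The cyclobutyl member is drawn as `C=C/[CH:6]=[CH:1]\[CH:5]=[CH:4]/[CH2:9]C1CCC1>>C=C[CH2:6]/[CH:1]=[CH:5]\[CH:4]=[CH:9]\C1CCC1`, and the acetoxymethyl member as `C=C/[CH:6]=[CH:1]\[CH:5]=[CH:4]/[CH2:9]COC(C)=O>>C=C[CH2:6]/[CH:1]=[CH:5]\[CH:4]=[CH:9]\COC(C)=O`. The two reactions drawn here belong to one class: read from left to right, each is a [1,5]-sigmatropic hydrogen shift.

In both reactions the seven-carbon chain stays whole and one hydrogen, H9, changes its carbon. Each reactant is a conjugated triene: a vinyl group stands on C6, double bonds link C6 to C1 and C5 to C4, and C4 is bonded to the saturated carbon C9, which bears H9. The bond H9-C9 breaks and the bond H9-C6 forms, with C6 and C9 at the two ends of a five-carbon stretch. Along that stretch C9-C4 rises to a double bond, C5-C1 rises to a double bond, C4-C5 drops to a single bond and C1-C6 drops to a single bond. The cyclobutyl member carries a saturated ring of four carbons, joined through one ring carbon. The acetoxymethyl member carries a methylene carbon whose oxygen substituent is the acetate ester. This group is the one change between the members; it is bonded directly to C9, the atom from which H9 departs, and it stays there. Each product has C6 as a methylene carbon between the vinyl group and a conjugated pair of double bonds, C5-C1 and C9-C4, with the varied group on the alkene carbon C9.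

The two barriers have the same kind of zero: the reactant at its lowest located minimum; the barriers are given in electronic energy, in the gas phase; a gap is called only where it is larger than 1.0 kcal/mol; each structure is the one optimised at B3LYP-D3(BJ)/def2-SVP, whatever the level of its energy. The cyclobutyl member's barrier stands at 39.7 kcal/mol and the acetoxymethyl member's at 40.9 kcal/mol at B3LYP-D3(BJ)/def2-SVP: the cyclobutyl member has the lower barrier, by 1.2 kcal/mol. The cyclobutyl member comes to a barrier of 41.9 kcal/mol at ωB97M-V/def2-TZVP, the acetoxymethyl member to one of 42.8 kcal/mol, a gap of 0.9 kcal/mol: too close to call. With the change of level the cyclobutyl member's barrier moves by +2.2 kcal/mol and the acetoxymethyl member's by +1.9 kcal/mol; the gap, the acetoxymethyl member's barrier less the cyclobutyl member's, goes from +1.2 kcal/mol to +0.9 kcal/mol: a move of 0.3 kcal/mol. With 243 pairs of 139 reactions of this class counted, the same change of level moves a barrier by 2.5 kcal/mol in the median and a pair's gap by 0.6 kcal/mol, sizes without sign; eight of ten gaps move by 1.0 kcal/mol or less; where the gap is called at B3LYP-D3(BJ)/def2-SVP, in 113 pairs, the order holds at ωB97M-V/def2-TZVP in 89, turns in none and is too close to call in 24; this pair is among those counted. Should a further pair of this class come up, what the gap is at B3LYP-D3(BJ)/def2-SVP serves as the estimate at ωB97M-V/def2-TZVP, and eight of ten stay within 1.0 kcal/mol of that; the barriers themselves move at least twice as far: 2.5 kcal/mol in the median against 0.6 kcal/mol; these numbers leave aside how near either level comes to the truth. The gap of this pair moves by 0.3 kcal/mol, which lies within the 1.0 kcal/mol that covers eight cases of ten; the cyclobutyl member has the lower barrier at B3LYP-D3(BJ)/def2-SVP; at ωB97M-V/def2-TZVP the two are too close to call.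

How often such an estimate holds was counted on some computed cases of the class; for further cases it may hold less often.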